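Read off the structures, `COC/[CH:6]=[CH:4]/[CH+][CH:3]=[CH2:1]>>COC[C@H:6]1[CH2:1][CH+:3]C=[CH:4]1` has one substituent on its carbon chain: a methoxymethyl group on C6, joined through its methylene carbon. As drawn, from left to right, this step is a 4 pi electrocyclic ring closure of a pentadienyl cation. The other terminus, C1, is an unsubstituted methylene end and bears two hydrogens. C3 and C4, the inward neighbours of the two termini, each bear one hydrogen and no further group. The same is true of the unlabelled carbon between them, which holds the formal positive charge as drawn. The reactant is thus an open chain of five carbons, running C1, C3, central carbon, C4, C6, with a double bond on either side of the cationic centre: C1-C3 at one end and C4-C6 at the other. The ether oxygen of the substituent stands two bonds from C6 and belongs to no bond that changes. The one bond that forms joins the two chain ends: C1-C6 is new. C1-C3 drops to a single bond. C4-C6 drops to a single bond. No bond breaks, and no hydrogen moves. The product is a cyclopentenyl cation, a five-membered ring of C6, C1, C3, the formerly central carbon and C4. Its new double bond joins C4 to that formerly central carbon, and the formal positive charge now stands on C3. C1 is a ring methylene, and C6 is a stereocentre bearing one hydrogen and the methoxymethyl group. Geometries from B3LYP-D3(BJ)/def2-SVP; on them electronic energies in the gas phase, barriers from the reactant at its lowest located minimum. 14.2 kcal/mol at B3LYP-D3(BJ)/def2-SVP, 14.4 kcal/mol at B3LYP-D3(BJ)/def2-TZVP: this step's barrier moves by +0.2 kcal/mol between the two. That move has a median of 0.0 kcal/mol in its class (39 steps computed alike) and runs from -0.6 kcal/mol to +0.5 kcal/mol in eight of ten: this step lies inside that span. Between B3LYP-D3(BJ)/def2-SVP and B3LYP-D3(BJ)/def2-TZVP the class's median move is small, 0.0 kcal/mol: on a next step of this class computed alike it is the allowance that counts: 0.6 kcal/mol around the barrier at B3LYP-D3(BJ)/def2-SVP with the median added, as in eight of ten or more of these steps. Held against this step: the sum, 14.2 kcal/mol, lies 0.2 kcal/mol from the barrier at B3LYP-D3(BJ)/def2-TZVP, 14.4 kcal/mol: inside the allowance.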